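`C[C:1]1=[CH:9][C@@H:11]2[O:7][C:6](=O)[C@H:5]1[C:4](C)=[C:3]2C>>C[c:1]1[cH:9][cH:11][c:3](C)[c:4](C)[cH:5]1.O=[C:6]=[O:7]`

`C[C:4]1=[C:3](C)[C@@H:11]2[CH:9]=[C:1](C(F)(F)F)[C@H:5]1[C:6](=O)[O:7]2>>O=[C:6]=[O:7].C[c:4]1[cH:5][c:1](C(F)(F)F)[cH:9][cH:11][c:3]1C`

The two reactions drawn here belong to one class: read from left to right, each is a retro-Diels-Alder loss of carbon dioxide from the bicyclic adduct of a 2-pyrone and an alkyne.

The methyl member and the trifluoromethyl member share one skeleton: a bicyclic lactone in which a six-membered carbon ring is spanned by a lactone bridge. The bridgehead atoms are C5 and C11, each bearing one hydrogen. Three two-atom bridges join them: C1-C9, C4-C3 and O7-C6. The first two are carbon-carbon double bonds, and C6 also carries a carbonyl oxygen. C3 and C4 each bear a methyl group in both members, and C9 bears a hydrogen. Two bonds break, C5-C6 and C11-O7, and no previously unbonded atoms become joined. The single bonds C5-C1, C5-C4, C9-C11 and C11-C3 gain double-bond character, while the double bonds C1-C9 and C4-C3 lose part of theirs. O7-C6 gains double-bond character as well. The one group that is changed stands on C1: a methyl group in the methyl member, a trifluoromethyl group in the trifluoromethyl member. C1 holds neither of the two breaking bonds, but it is bonded to C5, which loses its bond to C6. The group therefore sits next to an atom that loses a bond. The products are carbon dioxide, made up of C6, O7 and the carbonyl oxygen, and a benzene ring: a trimethylbenzene from the methyl member, a dimethylbenzene bearing the trifluoromethyl group from the trifluoromethyl member.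

One set of geometries, from B3LYP-D3(BJ)/def2-SVP, serves both kinds of energy, and the harmonic frequencies come from there too; the level and the medium stay the same throughout: B3LYP-D3(BJ)/def2-SVP, in the gas phase; both members' barriers are counted from the reactant at its lowest located minimum; two barriers that lie 1.0 kcal/mol or less apart count as too close to call; 298.15 K and 1 atm, ideal gas, are the conditions of the free energies. In electronic energy the calculation gives 14.6 kcal/mol for the methyl member and 16.3 kcal/mol for the trifluoromethyl member; between the two lies a gap of 1.7 kcal/mol, the methyl member being the lower. The methyl member's barrier stands at 12.3 kcal/mol and the trifluoromethyl member's at 13.9 kcal/mol in free energy; the gap is 1.6 kcal/mol, and the lower barrier is the methyl member's. Between electronic energy and free energy the two barriers move by -2.3 kcal/mol (the methyl member) and -2.4 kcal/mol (the trifluoromethyl member); taken as the trifluoromethyl member's barrier less the methyl member's, the gap is +1.7 kcal/mol in electronic energy and +1.6 kcal/mol in free energy, a move of 0.1 kcal/mol. Among 329 counted pairs that 247 reactions of the class form, the sizes of the moves have these medians: 1.9 kcal/mol for a barrier, 0.2 kcal/mol for a gap; for eight of ten gaps the move is 0.4 kcal/mol or less; 129 of the pairs have a gap that is called in electronic energy: in free energy the order is kept in 103 of these, turned round in none and too close to call in 26; this pair is one of those counted. For a further pair of this class, the gap in free energy is estimated as the gap in electronic energy, plus or minus 0.4 kcal/mol in eight cases of ten; against a gap's 0.2 kcal/mol, a barrier's own median move is 1.9 kcal/mol: twice as much or more; the 0.4 kcal/mol comes from the spread of the gaps' moves and says nothing of the error of the harmonic treatment. With 0.1 kcal/mol, the move of this pair's gap lies within the allowance of 0.4 kcal/mol; the methyl member has the lower barrier in electronic energy and in free energy alike: the order holds.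

How often such an estimate holds was counted on some computed cases of the class; for further cases it may hold less often.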